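A: Start at the reactant end, with every bond still as drawn. The molecule is `[H]/N=C(\N)[CH:1]([C-:3]=[NH2+:9])[C:4](=C)O`. C1 is a carbon with one hydrogen and three carbon neighbours: the amidine carbon, the carbon C3, and C4, which bears a hydroxyl group and a terminal methylene.

B: And C3?

A: C3 is drawn with a negative formal charge and a double bond to N9, which is drawn with a positive one. Apart from C1 and N9, C3 has no further neighbour.

B: Where does it end up?

A: At `[H]/N=C(N)/[CH:1]=[C:3](\[C:4](=C)O)[NH2:9]`. The group on C4 has moved from one carbon to the next. C4-C3 forms and C4-C1 breaks. As drawn, C3-N9 drops to a single bond and C3-C1 rises to a double bond, and both formal charges are gone.

B: So C4 is attached to C1 at one end and to C3 at the other, and C1 and C3 stay joined throughout. What ring does that make on the way?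

A: C1, C3 and C4 form a three-membered ring at the transition state. N9 stands outside it, and so does the bond C3-N9.

B: Then my questions. How high is the climb? Where on the path does the transition state lie? Do the bonds change in one go, or is there a pause between them? And how do C4-C3 and C4-C1 compare at the top?

A: Two conventions, then we walk. For the energies, energies are given in electronic energy at B3LYP-D3(BJ)/def2-SVP in the gas phase, unless something else is named, and a barrier is counted from the minimum at the reactant end of the path. For the bonding, the charges are IAO charges and the bond orders are of Wiberg's kind, in the IAO basis.

B: Take a point on the way up and look at C4 between its two partners.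

A: In the calculation, at 25% of the stretch of the path in which the bonds change the electronic energy at B3LYP-D3(BJ)/def2-SVP in the gas phase is 36.7 kcal/mol above the minimum at the reactant end of the path, with C4-C3 at 1.95 Å (bond order 0.25), C4-C1 at 1.63 Å (0.80).

B: Next the top. Where is it, and what does it cost?

A: On the location, the transition state comes at 50% of the stretch of the path in which the bonds change. The computed path has a barrier in electronic energy above the minimum at the reactant end of the path at B3LYP-D3(BJ)/def2-SVP in the gas phase that comes to 46.2 kcal/mol. A single point on the same geometry yields a barrier in electronic energy above the minimum at the reactant end of the path at ωB97M-V/def2-TZVP//B3LYP-D3(BJ)/def2-SVP in the gas phase that comes to 45.8 kcal/mol.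

B: What do the bond changes themselves say about that location?

A: Judged by how far the bond changes have come, the transition state is central.

B: And the two bonds to C4 at that point?

A: C4-C3 is further along than C4-C1 at the transition state. Their midpoints are also available: C4-C3 is half changed at 44% of the stretch of the path in which the bonds change, and C4-C1 is half changed at 55% of that stretch.

B: Any pause along the way?

A: Along the path the bonds change in one stage.

B: Then go to the product side of the stretch. I want to see where C4 stands relative to C1 and C3 there, and what energy is left.

A: Near the end of the stretch, at 96% of the stretch of the path in which the bonds change the electronic energy at B3LYP-D3(BJ)/def2-SVP in the gas phase is 17.6 kcal/mol above the minimum at the reactant end of the path, with C4-C3 at 1.54 Å (bond order 0.95), C4-C1 at 2.18 Å (0.07).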